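`c1ccc(CCCCC[C:3](c2nc3ccccc3s2)=[O:6])cc1.[FeH2:1]<-1<-2(<-[P:4](C)(C)CC[NH:9]2CC[P:2]1(C)C)<-[C-]#[O+]`

Two hydrides, H1a and H1b, sit on Fe1, and the partner is a ketone with a benzothiazole ring and a phenylpentyl chain on C3: `c1ccc(CCCCC[C:3](c2nc3ccccc3s2)=[O:6])cc1.[FeH2:1]<-1<-2(<-[P:4](C)(C)CC[NH:9]2CC[P:2]1(C)C)<-[C-]#[O+]>>[FeH+:1]<-1<-2(<-[P:2](CC[NH:9]1CC[P:4]2(C)C)(C)C)<-[C-]#[O+].c1ccc(CCCCC[C@@H:3](c2nc3ccccc3s2)[O-:6])cc1`. At the start Fe1 holds carbon monoxide and an amine pincer with two dimethylphosphino arms. What happens here is a hydride transfer from iron to a carbonyl carbon, which gives an ion pair. At the start the two molecules make up a single complex. OrbMol v2 (a neural network potential) provided both energies and geometries. By the drawing, C3-H1a forms while Fe1-H1a breaks. This is one step of the cycle, from a complex taken as already formed. All three points were computed with paired spins, as a singlet.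

The forecaster was given the structures, the type of step, the method and a remark on the start, but no number. The forecaster took H1a to sit opposite the other hydride H1b, two strong donors that left the bond from Fe1 to H1a weak and strongly hydridic, with the electron-rich phosphorus arms pushing further and only one carbon monoxide withdrawing density. It judged the ketone activated, the electron-poor benzothiazole ring on C3 being able to stabilise the developing charge on O6, and it treated the phenylpentyl chain as a remote spectator. The amine proton H9 was expected to hold O6 by a hydrogen bond, first pre-organising the approach and then keeping the alkoxide against the cationic iron, which pointed to a low barrier, though charge separation in the gas phase was taken to carry a real cost. For the product it weighed the strong contact, the attraction within the pair and the vacant site stabilised by H1b, along with a carbon-hydrogen bond gained for a weak iron-hydrogen bond, and it settled on a mildly uphill step. With the step nearly thermoneutral, it placed the saddle roughly central but slightly early, with the iron-hydrogen bond stretched and the new contact to C3 well beyond the bonded length.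

Now the outcome. OrbMol v2 imitates ωB97M-V/def2-TZVPD, and a small network taught at this level on like steps corrected its electronic energies. Electronic energies hold no zero-point energy, and a hydrogen moves in this step. The zero is the starting form, in gas-phase electronic energy. The path crosses a 2.8 kcal/mol barrier. The start is one located arrangement of the partners, in one conformer, which need not be the lowest. The forecast of 9.0 kcal/mol for the barrier came out 6.2 kcal/mol too high. The second minimum sits 6.2 kcal/mol below the first. The guess for end minus start, 3.0 kcal/mol, came out 9.2 kcal/mol too high. One barrier of the step, forward or back, is near the error of the method.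

How far has the hydride travelled at the top? At the transition state C3-H1a reads 1.71 Å. For C3-H1a at the transition state the forecast was 1.58 Å, 0.13 Å too short. Fe1-H1a is 1.65 Å at the saddle point. For Fe1-H1a in the transition state the guess came to 1.67 Å, 0.02 Å too long. What links the amine to the ketone oxygen on the way over? At the saddle point O6···H9 comes to 1.78 Å, and N9-H9 stands at 1.03 Å in the transition structure. O6-C3 is 1.25 Å in the transition state. The remaining contacts around the metal read like this. At the transition state Fe1-H1b is 1.54 Å, and at the transition state Fe1-N9 comes to 2.07 Å. At the transition state Fe1-P4 stands at 2.18 Å, and at the transition state Fe1-P2 is 2.19 Å. And where does the step finish? The step ends at an ion pair, in which O6 is held by H9 on N9. At the end H1a still bridges to Fe1, a contact that is not drawn. No bond lengths are given for the start and the end, as too few were checked.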